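`CCOC(=O)c1cc(C)[n:6][c:7]([N:8]=[N+:2]=[N-:4])c1`

Bonds to be made: N6-N4. Bonds to be broken, as drawn: none. Check that claim against the structures themselves, atom by atom: `CCOC(=O)c1cc(C)[n:6][c:7]([N:8]=[N+:2]=[N-:4])c1>>CCOC(=O)c1cc(C)[n:6]2[c:7](c1)[n:8][n:2][n:4]2`. As drawn, from left to right, this step is an azide-tetrazole ring closure. The left side has a six-membered ring with one nitrogen in it, an ester group opposite that nitrogen and a methyl group beside it. That ring nitrogen is N6. Its other neighbour in the ring is C7, and C7 carries the chain N8, N2, N4. The drawing places a formal plus charge on N2 and a formal minus charge on N4, and N4 is the free end of the chain. Closing N6-N4 ties that free end back to the ring nitrogen. The right side carries no formal charges, and a five-membered ring is fused to the six-membered ring. The ester group and the methyl group are drawn alike on both sides.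

A drawing holds no distance and no energy, and a sceptic accepts neither on its say-so. Two conventions come next. Throughout, the level is B3LYP-D3(BJ)/def2-SVP in the gas phase, the energies are given in electronic energy and a barrier is counted from the minimum at the reactant end of the path, unless something else is named. Charges are IAO charges and bond orders are Wiberg bond orders in the IAO basis.

Which atoms to watch? N6 and N4: how far apart do they stand at the opening of the stretch, and at what energy? The point at 2% of the stretch of the path in which the bonds change has an electronic energy at B3LYP-D3(BJ)/def2-SVP in the gas phase of 13.8 kcal/mol above the minimum at the reactant end of the path, with 2.45 Å for N6-N4 (bond order 0.09).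

Where does the transition state lie? The transition state comes at 46% of the stretch of the path in which the bonds change. And N6-N4 at that saddle point: how far has it really come? At the transition state the forming bond stands at 35% of its change in bond order; under 40% counts as early and over 60% as late, so it is early; the per cent of the stretch measures something else, the place on the way. Is the midpoint of the N6-N4 change the same place, or somewhere else on the path? N6-N4 has made half of its change by 60% of the stretch of the path in which the bonds change.

How high must the atoms climb to reach the saddle point? The calculation gives a barrier of 19.8 kcal/mol above the minimum at the reactant end of the path, in electronic energy at B3LYP-D3(BJ)/def2-SVP in the gas phase. Beside it stands a barrier of 19.6 kcal/mol above the minimum at the reactant end of the path, in electronic energy at ωB97M-V/def2-TZVP//B3LYP-D3(BJ)/def2-SVP in the gas phase. The path runs in one stage.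

Back to N6-N4: what length and bond order does it show towards the close of the stretch? The point at 97% of the stretch of the path in which the bonds change has an electronic energy at B3LYP-D3(BJ)/def2-SVP in the gas phase of 4.0 kcal/mol above the minimum at the reactant end of the path, with 1.44 Å for N6-N4 (bond order 1.10). The path goes on beyond the point at 97% of that stretch: the energy there is still 5.5 kcal/mol above the minimum at the product end of the path. The calculation finds a reaction energy of -1.5 kcal/mol between the minima at the two ends of the path, in electronic energy at B3LYP-D3(BJ)/def2-SVP in the gas phase.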